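Bonds to make, straight off `Fc1ccccc1[C:8]#[N+:9][O-:3].CC(=O)[C:7]#[CH:2]>>CC(=O)[c:7]1[c:8](-c2ccccc2F)[n:9][o:3][cH:2]1`: C8-C7 and O3-C2.

As drawn, from left to right, this step is a 1,3-dipolar cycloaddition of a nitrile oxide to an alkyne.

The left-hand molecule, `[O-:3][N+:9]#[C:8]c1ccccc1F`, is the nitrile oxide: C8 carries an aryl ring and is triple-bonded to N9, N9 has the formal plus charge, and O3, singly bonded to N9, has the formal minus charge. On that aryl ring the fluorine stands on the carbon next to the one bearing C8, the ortho position. The partner, `[CH:2]#[C:7]C(C)=O`, is a terminal alkyne: C2 carries the alkyne hydrogen, and C7 carries an acetyl group, bonded through its carbonyl carbon, with a methyl group on that carbonyl carbon. The new C8-C7 bond joins the aryl-bearing carbon to the acetyl-bearing alkyne carbon, and the new O3-C2 bond joins the oxygen to the alkyne carbon with the hydrogen. C8-N9 drops to a double bond, and C7-C2 drops to a double bond as well. The product, `CC(=O)[c:7]1[cH:2][o:3][n:9][c:8]1-c1ccccc1F`, is an isoxazole, a five-membered ring of O3, N9, C8, C7 and C2, in which O3 and N9 are neighbours. The formal charges on N9 and O3 are gone as drawn.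

Barriers are told in electronic energy, at B3LYP-D3(BJ)/def2-SVP; nothing was optimised in a solvent model: the gas-phase geometries are kept, and the energy in such a model is computed on them as they are; the zero of every barrier is the separated molecules. For this step the calculation gives a barrier of 6.1 kcal/mol in the gas phase and of 7.2 kcal/mol in a conductor-like polarizable continuum model of toluene, a shift of +1.1 kcal/mol with the change of medium. Taking the 285 counted steps of the class together, the shift of the barrier has +1.1 kcal/mol as its median and +0.6 kcal/mol to +1.6 kcal/mol as the span of eight in ten; this step belongs to those counted and lies within that span. If a further step of this class is in question, to get the barrier in the conductor-like model of toluene, add 1.1 kcal/mol to the one in the gas phase; the margin on that is 0.5 kcal/mol, the span's greatest distance from the median; the margin is on the shift alone, not on how true the continuum model is. For the step at hand, 6.1 kcal/mol plus 1.1 kcal/mol gives 7.2 kcal/mol, the very value computed in the conductor-like model of toluene, to the tenth; without the 1.1 kcal/mol of the rule the gap is 1.1 kcal/mol.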